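Start at the reactant end of the path and read the scheme the way you read any scheme before setting up a reaction: `FC(F)[C:6]#[N+:5][S-:8].c1coc([C:2]2=[CH:1]CCC2)n1>>FC(F)[C:6]1=[N:5][S:8][C@:2]2(c3ncco3)CCC[C@H:1]12`.

On the left is `FC(F)[C:6]#[N+:5][S-:8]`. A difluoromethyl group sits on C6, C6 has a triple bond to N5, and N5 carries the positive charge while the sulfur, S8, carries the negative one. Its partner is `c1coc([C:2]2=[CH:1]CCC2)n1`, a five-membered carbon ring with a double bond between C1 and C2. C1 carries a hydrogen, and C2 carries a five-membered ring holding one oxygen and one nitrogen.

As drawn, from left to right, this step is a 1,3-dipolar cycloaddition of a nitrile sulfide to an alkene.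

The drawing tells you what has to happen. Two new bonds are needed: C6-C1 forms and S8-C2 forms. The drawn triple bond C6-N5 becomes a double bond, and C1-C2 drops to a single bond. The product as drawn, `FC(F)C1=NS[C@]2(c3ncco3)CCC[C@H]12`, has a new five-membered ring sharing one bond with the old carbon ring.

That leaves the things a chemist planning this reaction wants to know. How high is the climb? Where on the path is the top? Do C6-C1 and S8-C2 change together, or one after the other?

Some ground rules come ahead of the numbers. What follows is electronic energy at B3LYP-D3(BJ)/def2-SVP in the gas phase wherever nothing else is named, with each barrier counted from the complex of the two partners. Bond orders are Wiberg bond orders in the IAO basis.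

Take the height of the climb. The calculation gives a barrier of 5.5 kcal/mol in electronic energy above the complex of the two partners at B3LYP-D3(BJ)/def2-SVP in the gas phase. Beside it stands a barrier of 9.5 kcal/mol in electronic energy above the complex of the two partners at ωB97M-V/def2-TZVP//B3LYP-D3(BJ)/def2-SVP in the gas phase.

Where is that top on the path? The transition state lies at 18% of the stretch of the path in which the bonds change, and judged by how far the bond changes have come, the transition state is early.

Now go past the top of the climb. The things to look at there are the two contacts that become new bonds, each with its distance and its bond order, and the energy of the whole system.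

51% into the stretch of the path in which the bonds change, the electronic energy at B3LYP-D3(BJ)/def2-SVP in the gas phase stands at 11.7 kcal/mol below the complex of the two partners; C6-C1 is 1.60 Å long (bond order 0.88), S8-C2 is 2.85 Å long (0.42).

Stay with the same two contacts and go on to the last part of the stretch, keeping an eye on the sulfur end of the new ring.

99% into that stretch the energy stands at -37.0 kcal/mol; C6-C1 is 1.52 Å long (bond order 0.98), S8-C2 is 2.09 Å long (0.81).

The point at 99% of that stretch is not the path's end: its energy stands 5.6 kcal/mol above the minimum at the product end of the path. The whole step comes to a reaction energy of -42.6 kcal/mol in electronic energy between the minima at the two ends of the path at B3LYP-D3(BJ)/def2-SVP in the gas phase.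

How does the path run, and what about the timing of the two new bonds? The path runs in one stage. Each new bond has its own mark on the stretch: C6-C1 is half changed at 29% of the stretch of the path in which the bonds change, and S8-C2 is half changed at 55% of that stretch. As for the sequence, along the path C6-C1 changes before S8-C2. B3LYP-D3(BJ)/def2-SVP puts this step's reaction energy too high: on the same geometries ωB97M-V/def2-TZVP gives -53.9 kcal/mol.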